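`C[C:6]#[N+:4][S-:3].CC(C)(C)[C:5]#[CH:9]`

Two bonds have to be made in this reaction, C6-C9 and S3-C5: `C[C:6]#[N+:4][S-:3].CC(C)(C)[C:5]#[CH:9]>>CC(C)(C)[c:5]1[s:3][n:4][c:6](C)[cH:9]1`. No bond has to be broken. C6-N4 and C9-C5, each drawn triple on the left, remain as bonds of the ring on the right. A sceptic reads the labels with care before asking anything else. In `C[C:6]#[N+:4][S-:3]`, C6 carries a methyl group and is joined to N4, and N4 is joined to S3; N4 is drawn with a plus sign and S3 with a minus sign. In `[CH:9]#[C:5]C(C)(C)C`, C5 carries the tert-butyl group and C9 carries a hydrogen. The ring in `C[c:6]1[cH:9][c:5](C(C)(C)C)[s:3][n:4]1` has five atoms. Going round it, one meets S3, N4, C6, C9 and C5, and then S3 again. S3 is joined to N4 alone on the left and to both N4 and C5 on the right. The two ends of the alkyne are distinct as drawn: C5 is joined to sulfur and C9 is joined to carbon. Neither the methyl group nor the tert-butyl group has a bond among those that change.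

As drawn, from left to right, this step is a 1,3-dipolar cycloaddition of a nitrile sulfide to an alkyne.

A name settles little about the path, and each matter has to be asked separately. Where does the transition state lie? What do the atoms look like there? How high is the barrier? In how many stages do the bonds change? And what is left to come at the last point inspected?

Any height needs a convention, and here barriers are counted from the complex of the two partners; unless something else is named they are given in electronic energy, in the gas phase, at B3LYP-D3(BJ)/def2-SVP. Each distance comes with a bond order beside it, and the bond orders are of Wiberg's kind, in the IAO basis.

Start with the place of the summit. The transition state comes at 17% of the stretch of the path in which the bonds change. Judged by how far the bond changes have come, the transition state is early.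

A percentage shows no atoms, and the molecule itself has to be inspected. At the transition state, the things to look at are the gap between C6 and C9 and the gap between S3 and C5, each with its bond order. 17% into the stretch of the path in which the bonds change, the electronic energy at B3LYP-D3(BJ)/def2-SVP in the gas phase stands at 13.1 kcal/mol above the complex of the two partners; C6-C9 is 2.23 Å long (bond order 0.25), S3-C5 is 2.99 Å long (0.18).

How high is that summit when stated as a barrier? The calculation gives a barrier of 13.1 kcal/mol in electronic energy above the complex of the two partners at B3LYP-D3(BJ)/def2-SVP in the gas phase. Beside it stands a barrier of 16.8 kcal/mol in electronic energy above the complex of the two partners at ωB97M-V/def2-TZVP//B3LYP-D3(BJ)/def2-SVP in the gas phase.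

Next comes the question of stages, which one point on the path cannot answer. Does the change of the bonds split up along the path? Along the path the bonds change in one stage.

The next place to look lies beyond the transition state, with the same two gaps in view. What do they read there, and where does the energy stand? 77% into the stretch of the path in which the bonds change, the electronic energy at B3LYP-D3(BJ)/def2-SVP in the gas phase stands at 40.7 kcal/mol below the complex of the two partners; C6-C9 is 1.48 Å long (bond order 1.10), S3-C5 is 2.24 Å long (0.89). At 77% of that stretch the path is not yet at its end: the energy there lies 33.0 kcal/mol above the minimum at the product end of the path. The whole step carries a reaction energy of -73.7 kcal/mol in electronic energy between the minima at the two ends of the path at B3LYP-D3(BJ)/def2-SVP in the gas phase.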